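Start with what sits on the reacting atoms in `C/[N+:4]([CH2-:3])=[CH:9]/C#N.CN(C)[CH:8]=[CH2:2]>>CN(C)[C@@H:8]1[CH2:3][N:4](C)[C@@H:9](C#N)[CH2:2]1`. As drawn, from left to right, this step is a 1,3-dipolar cycloaddition of an azomethine ylide to an alkene. In the ylide, the nitrogen N4 carries a methyl group and a formal positive charge. One of its carbons, C3, is a methylene end with a formal negative charge. The other, C9, has one hydrogen and the cyano group and is drawn double-bonded to N4. In the alkene, C8 carries the dimethylamino group and one hydrogen, and C2 is a methylene end. Two bonds form between the molecules: C9-C2 joins the cyano-bearing carbon to the methylene end of the alkene, and C3-C8 joins the methylene end of the ylide to the carbon with the dimethylamino group. C2-C8 drops to a single bond. The double bond from the nitrogen to the cyano-bearing carbon also becomes single, and both formal charges are gone. The product is a neutral five-membered ring of N4, C3, C8, C2 and C9. C8 and C9 are drawn as stereocentres in the product. Every barrier is taken from the separated molecules; a solvent model enters by single points alone, on the geometries optimised in the gas phase; the level is B3LYP-D3(BJ)/def2-SVP throughout, and the kind of energy is electronic. The path computed for this step runs through the endo saddle point. From the gas phase to a conductor-like polarizable continuum model of acetonitrile this step's barrier goes from 6.1 kcal/mol to 9.9 kcal/mol: a change of +3.8 kcal/mol. With 112 steps of this class counted, a median shift of +2.4 kcal/mol is found, and a span of +1.7 kcal/mol to +3.5 kcal/mol for eight of ten; this step is one of the counted; it lies above that span. As for a further step of this class, add 2.4 kcal/mol to the value in the gas phase, and the result estimates that step's barrier in the conductor-like model of acetonitrile, the margin being 1.1 kcal/mol (so far does the span reach from its median); the margin is on the shift alone, not on how true the continuum model is. Carried out on this step, the rule gives 6.1 kcal/mol plus 2.4 kcal/mol, that is 8.5 kcal/mol, while the conductor-like model of acetonitrile gives 9.9 kcal/mol; the gap, 1.4 kcal/mol, lies outside the margin; the barrier in the gas phase, left as it is, lies 3.8 kcal/mol from the value computed in the conductor-like model of acetonitrile.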